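`C[C:8](=O)[N:9](N)[CH2:1][OH:5]`

Start with the ring in which the bonds change: at the saddle point of this step, the reacting atoms C8, N9, C1 and O5 form a ring of four atoms, in the reaction drawn as `C[C:8](=O)[N:9](N)[CH2:1][OH:5]>>N[N:9]=[CH2:1].C[C:8](=O)[OH:5]`. The bonds that change in this step: a carbon-oxygen bond forms, a carbon-nitrogen bond breaks, a carbon-oxygen bond breaks and a carbon-nitrogen single bond becomes a double bond; the members of its class, steps that start from one molecule, drawn from two public data sets and recomputed here, share this pattern. In the steps of one class the same bonds change and the same ones share an atom; the members have at most 10 non-hydrogen atoms.

What do you have on the left? You have one molecule, an amide whose nitrogen N9 holds three groups: the acetyl carbon C8, an amino group and the methylene carbon C1. Look at C8: it bears a methyl group and a carbonyl oxygen. Now look at C1: it bears two hydrogens and the hydroxyl oxygen O5, and O5 bears one hydrogen. Which partner does O5 have on each side of the arrow? On the left it is C1, on the right it is C8: you can see that C8-O5 forms and C1-O5 breaks. And N9? You see that N9-C8 breaks, and C1-N9 rises to a double bond. What comes out? You get two molecules from one. One is the hydrazone of formaldehyde, in which N9 now bears C1 and the amino group alone. The other is acetic acid, in which C8 now bears the hydroxyl group of O5 beside its methyl group and carbonyl oxygen.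

In this class one molecule passes through the saddle point; level, geometries and harmonic frequencies: B3LYP-D3(BJ)/def2-SVP; an ideal gas, 298.15 K, 1 atm; barriers count from the minimum at the reactant end of the path. A free energy of activation holds more than the electronic barrier: the changes in zero-point energy and thermal enthalpy, and the entropy change times minus the temperature. In electronic energy the barrier is 60.3 kcal/mol, in free energy 58.8 kcal/mol: this step's correction comes to -1.5 kcal/mol. -2.9 kcal/mol is the median correction over 134 of the class's steps, and -4.4 kcal/mol to -1.5 kcal/mol holds four in five of them; the step told here lies at the upper end of that range. A margin of 1.5 kcal/mol around the electronic barrier less 2.9 kcal/mol took in at least four in five of these steps: keep it for a further step. Here: 57.4 kcal/mol with the median correction, 58.8 kcal/mol by the calculation: 1.4 kcal/mol apart, inside the margin.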